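For the step `c1c(O[c:6]2ccc(C(/C=C/c3ccc(cc3)Br)=O)[cH:5][cH:4]2)cc(nc1)C(NC)=O.F[C:3](F)F>>Brc1ccc(/C=C/C(=O)C2[CH:5][C@@H:4]([C:3](F)(F)F)[C:6](=CC=2)Oc2ccnc(C(=O)NC)c2)cc1`, how high is the barrier and how long is the forming C4-C3 bond at the saddle point?

On seeing these structures the forecaster thought that a strongly electrophilic trifluoromethyl radical would attack the ring and give a cyclohexadienyl radical. In kind, the step is an attack of a small carbon radical on a carbon of a six-membered aromatic ring. The forecaster reasoned that the unpaired electron would spread over C5, C6 and the ring carbon para to C4. It expected the oxygen on C6 to stabilise both the developing radical and the partial positive charge induced by an electrophilic radical. The forecaster judged the radical reactive and this addition clearly exothermic. The forecaster assumed that the main cost would be the partial loss of the ring's aromatic character. It expected charge transfer into the radical to repay much of that cost early. The forecaster reasoned that the acyl group would withdraw electron density and slightly slow the attack. It expected the ether oxygen to work the other way. It thought the electron-poor pyridine ring would weaken that donation. These effects should largely offset each other. The forecaster concluded that the barrier should stay close to that of a simple arene. It also expected long-range attraction between the radical and the large polarisable substrate to lower the saddle point. The forecaster argued that such a step would have an early transition state. It expected C4-C3 to remain well beyond a normal single bond there.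

Barriers count from the separate molecules, as gas-phase electronic energy. Both geometries and energies were obtained with the neural network potential OrbMol v2.

For the barrier, the calculation returns a barrier of 3.7 kcal/mol. The blind guess of 3.0 kcal/mol for the barrier ended up 0.7 kcal/mol too low. The step as a whole comes to a reaction energy of -22.5 kcal/mol, between the separated, relaxed molecules of the two sides. A single starting conformer lies behind the barrier.

The drawn structures show the bonds to examine: C3 and C4 join in a new bond, and C4-C5 and C6-C4 drop to single bonds. Within the ring, the optimised structures have C4-C5 measuring 1.39 Å at the reactant end and C6-C4 at 1.38 Å in the path's first minimum. Next stand C4-C5 at 1.41 Å at the transition state and C6-C4 at 1.41 Å at the saddle point. Then come C4-C5 at 1.50 Å at the path's end and C6-C4 at 1.50 Å at the end of the path. The new bond stands at C4-C3 at 1.54 Å at the end of the path. The same bond shows a C4-C3 length of 2.21 Å in the transition state. The guess of 2.30 Å for C4-C3 lay 0.09 Å too long. The potential was built to copy ωB97M-V with def2-TZVPD. A correction fitted to DFT on related steps raised the energy of the separated reactants by four tenths of a kcal/mol.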